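Which bonds have to be made and broken in `CC(C)(C)/[CH:6]=[CH:2]/[CH:3]=[CH:1]\[CH:5]=[C:4]=O>>CC(C)(C)[C@@H:6]1[CH:2]=[CH:3][CH:1]=[CH:5][C:4]1=O`? Start at the two ends of the chain. C4-C6 forms, and that is the one new bond: it joins C4, the carbon that carries the oxygen, to C6, the carbon that carries the tert-butyl group. Does anything break? No: every link of the open chain stays in the product, and what changes is the order of five of them.

Walk along the chain and you can see which. In the reactant, C6 and C2 share a double bond, C3 and C1 share a double bond, and C5 and C4 share a double bond, with C4 also doubly bonded to oxygen. C3-C2 and C5-C1 are the single links between them. C1-C3 is drawn cis, so C2 and C5 stand on the same side of it.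

What does the new bond do to this row? C2-C6 drops to a single bond. C3-C2 rises to a double bond. C1-C3 drops to a single bond. C5-C1 rises to a double bond. C4-C5 drops to a single bond. Two of the double bonds of the chain have each moved over by one position, the third has given up its π bond to make C4-C6, and the double bond from C4 to oxygen stays as drawn.

What do you get? Count round the product: C6, C2, C3, C1, C5, C4, a ring of six carbons, drawn as a ring ketone with two carbon-carbon double bonds. C6 now bears four different groups: a hydrogen, the tert-butyl group, C2 and C4. No hydrogen moves, none of the bonds inside the tert-butyl group changes, and both sides are neutral as drawn.

How high is the barrier for this one step?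

No structure was relaxed in a solvent: each number there rests on single points at the gas-phase geometries and is set against the gas phase; energies are electronic, at B3LYP-D3(BJ)/def2-SVP, the barrier counted from the minimum at the reactant end of the path; 0.5 kcal/mol or less counts as about the same. The calculation gives this ring closure a barrier of 7.9 kcal/mol in the gas phase. With the conductor-like model, acetonitrile lowers the barrier by 0.1 kcal/mol; toluene lowers it by 0.1 kcal/mol: both count as about the same as in the gas phase. With SMD, acetonitrile leaves the barrier unchanged to the tenth of a kcal/mol; toluene leaves it unchanged to the tenth of a kcal/mol: both count as about the same as in the gas phase. Which of the two continuum models is used, the conductor-like one or SMD, moves the barrier by no more than 0.5 kcal/mol for either solvent. By charge is meant the IAO charge. The labelled atoms are the six carbons of the chain as drawn, C6, C2, C3, C1, C5 and C4, and at them C4-C6 forms, while C2-C6, C1-C3 and C4-C5 drop to single bonds and C3-C2 and C5-C1 rise to double bonds. Signs aside, the labelled atoms bear 0.16 e less charge at the transition state than at the reactant end of the path. In every 100 steps computed alike whose labelled atoms bear over 0.10 e less charge, signs aside, at the transition state, acetonitrile in the conductor-like model lowers the barrier in 31, raises it in 34 and leaves it about the same in 35: this step belongs to the 35 with about the same barrier; in SMD acetonitrile leaves this step's barrier about the same.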